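Look at what is drawn, class, and leave every energy aside for a moment. One molecule is the azide `N#Cc1ccc([N:7]=[N+:2]=[N-:9])cc1`. N7 carries a benzene ring with a cyano group at the para position, N2 is the middle nitrogen, and N9 is the bare terminal nitrogen. The other molecule is the alkene `N#CC[CH:3]=[CH2:1]`. C3 carries the cyanomethyl group, and C1 is a plain methylene end.

What can these two do? Each end of the azide chain can bond to one alkene carbon, so a five-membered ring closes. Which end goes to which carbon? You have two answers, and they name the two paths. One path, substituted carbon at substituted nitrogen, is drawn like this: `N#Cc1ccc([N:7]=[N+:2]=[N-:9])cc1.N#CC[CH:3]=[CH2:1]>>N#CC[C@@H:3]1[N:7](c2ccc(C#N)cc2)[N:2]=[N:9][CH2:1]1`. There N7-C3 forms and N9-C1 forms. The aryl ring and the cyanomethyl group stand on neighbouring ring atoms of the product. The other path, substituted carbon at terminal nitrogen, ends in `N#CC[C@@H:3]1[CH2:1][N:7](c2ccc(C#N)cc2)[N:2]=[N:9]1`. Here N7-C1 forms and N9-C3 forms, and C1 stands in the ring between N7 and C3. On both paths C3-C1 drops to a single bond and N7-N2 drops to a single bond.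

What should you expect from the structures alone? The forecaster reasoned that the cyano group of the alkene would polarise the double bond only slightly. It argued that steering by electrons would be weak and that the groups at the bond-forming ends should decide. The forecaster thought that the aryl ring and the cyanomethyl group would get in each other's way on adjacent ring positions when C3 meets N7. It mistook N9 for the nucleophilic end, which in an azide is the substituted nitrogen, here N7, and it reasoned that C3 should be slightly poorer in electrons than C1. On that basis, it judged that these two effects would point the same way. The forecaster expected that the substituted carbon at terminal nitrogen path would have the lower barrier.

Unless something else is named, barriers are counted from the separated molecules and given in electronic energy, in the gas phase, at ωB97M-V/def2-TZVP//B3LYP-D3(BJ)/def2-SVP. The blind forecast that the substituted carbon at terminal nitrogen path would have the lower barrier does not hold: the barrier in electronic energy above the separated molecules at ωB97M-V/def2-TZVP//B3LYP-D3(BJ)/def2-SVP in the gas phase on the substituted carbon at substituted nitrogen path, 18.4 kcal/mol, and that on the substituted carbon at terminal nitrogen path, 18.0 kcal/mol, are about the same.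

Now walk each path to its transition state, where the reacting atoms form a ring of five atoms on either path. The bond orders are of Wiberg's kind, in the IAO basis, at B3LYP-D3(BJ)/def2-SVP. How far have the new bonds come when C3 meets N7? N7-C3 stands at 32% of its change in bond order at the transition state of the substituted carbon at substituted nitrogen path, and N9-C1 stands at 41% of its change in bond order. The two forming bonds have made 37% of their change in bond order on average. And when C3 meets N9? N7-C1 stands at 35% of its change in bond order at the transition state of the substituted carbon at terminal nitrogen path, and N9-C3 stands at 37% of its change in bond order. The two forming bonds have made 36% of their change in bond order on average.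

Where do the two barriers stand against each other? The barrier in electronic energy above the separated molecules at ωB97M-V/def2-TZVP//B3LYP-D3(BJ)/def2-SVP in the gas phase of the substituted carbon at terminal nitrogen path and that of the substituted carbon at substituted nitrogen path lie 0.4 kcal/mol apart, which counts as about the same, and the substituted carbon at terminal nitrogen path and the substituted carbon at substituted nitrogen path lie too close to name a winner.

What do the two saddle points look like side by side? The mean share of their change in bond order that the two forming bonds have made at the transition state of the substituted carbon at substituted nitrogen path, 37%, and that at the transition state of the substituted carbon at terminal nitrogen path, 36%, are about the same. Ask next how evenly the two new bonds grow on each path. The synchronicity at the transition state of the substituted carbon at substituted nitrogen path, 0.88, is smaller than that at the transition state of the substituted carbon at terminal nitrogen path, 0.96. Where on the path do these saddle points sit? The transition state is early in both paths.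

Now the product end of each path, the two five-membered rings. The reaction energy in electronic energy between the separate, relaxed molecules of the two sides at ωB97M-V/def2-TZVP//B3LYP-D3(BJ)/def2-SVP in the gas phase on the substituted carbon at substituted nitrogen path, -30.8 kcal/mol, and that on the substituted carbon at terminal nitrogen path, -31.7 kcal/mol, are about the same. Last, take the barriers at the level used for the geometries. The barrier in electronic energy above the separated molecules at B3LYP-D3(BJ)/def2-SVP in the gas phase on the substituted carbon at substituted nitrogen path, 12.0 kcal/mol, and that on the substituted carbon at terminal nitrogen path, 11.9 kcal/mol, are about the same.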